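Here is the problem for today: `C/[C:4](N[CH:9](C)O)=[N:1]\[CH3:5]>>C[C:4]1([N:1]=[CH2:5])N[C:9]1(C)O.[H][H]`. How high is the barrier of this step, and how long are H9-H5, C9-C4, C9-H9 and C5-H5 at the transition state? For the convention, energies are given in electronic energy at B3LYP-D3/TZVP in the gas phase, unless something else is named, and a barrier is counted from the reactant as the data set optimised it on its own. The energies are the RGD1 data set's own, at B3LYP-D3/TZVP; the set assigned the saddle point to this reaction with a trained classifier and reports no path followed from it at a DFT level; bond orders and charges are ours, at B3LYP-D3(BJ)/def2-SVP on the data set's geometries.

Read the drawn structures with me. In the reactant, C4 is double-bonded to N1, and N1 carries the methyl carbon C5, which holds H5. C4 also bears a methyl group and an amine nitrogen, and that nitrogen is bonded to C9. C9 holds a methyl group, a hydroxyl group and H9. What do you find on the product side? A ring of three atoms, made of C4, the amine nitrogen and C9, and beside it a molecule of dihydrogen.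

So which bonds change? C9-H9 breaks and C5-H5 breaks. H9-H5 forms and C9-C4 forms. The double bond is drawn between C4 and N1 in the reactant and between N1 and C5 in the product. Count the reacting atoms round: C9, H9, H5, C5, N1, C4. That is a ring of six atoms at the transition state.

What does this ring look like at the saddle point? The calculation gives 0.94 Å for H9-H5 and 1.94 Å for C9-C4 and 1.61 Å for C9-H9 and 1.61 Å for C5-H5 at the transition state.

How far has each bond come? You need a yardstick for that: the charges are IAO charges and the bond orders are of Wiberg's kind, in the IAO basis, at B3LYP-D3(BJ)/def2-SVP on the data set's geometries. Take the two breaking bonds to hydrogen: C9-H9 has made 63% of its change in bond order at the transition state, and C5-H5 has made 61% of its change in bond order. Now the two forming bonds: H9-H5 has made 54% of its change in bond order, and C9-C4 has made 40% of its change in bond order. How does the ring-closing bond stand against the breaking ones? At the transition state, C9-H9 is further along than C9-C4, and at the transition state, C5-H5 is further along than C9-C4. And the two bonds at N1? The calculation gives a bond order of 1.46 for C4-N1 at the transition state and a bond order of 1.41 for C5-N1.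

Where does the transition state stand between the two sides? On average, the four forming and breaking bonds have made 54% of their change in bond order on average, and this is a central transition state.

Is charge separated between the two hydrogens? The calculation gives H9 with a charge of 0.02 e at the transition state and H5 with a charge of -0.01 e.

Now the energies. How do the two sides compare? The calculation gives a reaction energy of 53.5 kcal/mol in electronic energy at B3LYP-D3/TZVP in the gas phase (between the molecules of the two sides, each as the data set optimised it on its own). How high is the climb you were asked for? It comes out as a 95.6 kcal/mol barrier in electronic energy at B3LYP-D3/TZVP in the gas phase (above the reactant as the data set optimised it on its own). And the way back? For that the calculation gives a reverse barrier of 42.1 kcal/mol in electronic energy at B3LYP-D3/TZVP in the gas phase (above the separate products, each as the data set optimised it on its own).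

Answer: a barrier of 95.6 kcal/mol in electronic energy at B3LYP-D3/TZVP in the gas phase (above the reactant as the data set optimised it on its own); H9-H5 at 0.94 Å and C9-C4 at 1.94 Å and C9-H9 at 1.61 Å and C5-H5 at 1.61 Å at the transition state.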